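In `O=c1o[cH:3][cH:9][c:1](C(F)(F)F)[cH:6]1.CO[C:7]#[C:8]C>>CO[C:7]1=[C:8](C)[C@@H:6]2C(=O)O[C@H:3]1[CH:9]=[C:1]2C(F)(F)F` the bonds to be made are C6-C8 and C3-C7, and the bonds C1-C9, C6-C1, C9-C3 and C8-C7 change order. The step drawn here, read from left to right, is a Diels-Alder reaction of a 2-pyrone with an alkyne.

The pyrone is `O=c1[cH:6][c:1](C(F)(F)F)[cH:9][cH:3]o1`, a six-membered ring of five carbons and one oxygen, with a carbonyl group on the ring carbon beside that oxygen. Going round the ring from the oxygen one meets C3, C9, C1 and C6, and then the carbonyl carbon, which leads back to the oxygen. C3, C9 and C6 each carry one hydrogen, and C1 carries the trifluoromethyl group. The alkyne is `C[C:8]#[C:7]OC`: C7 bears a methoxy group through its oxygen, C8 bears a methyl group, and the triple bond joins the two.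

The reacting ends of the pyrone are C3 and C6. C3 is bonded to the ring oxygen. C6 is bonded to the carbonyl carbon and to C1, which places the trifluoromethyl group on a direct neighbour of C6. C9 stands between C3 and C1 and bears a hydrogen. The two new bonds pair the atoms in one definite way: the methyl-bearing C8 goes to C6, the carbon beside the carbonyl group, and the methoxy-bearing C7 goes to C3, the carbon on the ring oxygen.

In the product, C9-C3 drops to a single bond, C6-C1 drops to a single bond, C1-C9 rises to a double bond, and C8-C7 drops from a triple to a double bond. No bond breaks in this step: the ring oxygen stays bonded to C3 and to the carbonyl carbon.

The product `CO[C:7]1=[C:8](C)[C@@H:6]2C(=O)O[C@H:3]1[CH:9]=[C:1]2C(F)(F)F` is a bicycle with C3 and C6 as its bridgeheads, each holding a hydrogen and three ring bonds. Three two-atom bridges link them: C7 and C8, which keep the methoxy and the methyl group on their double bond; C9 and C1, with the trifluoromethyl group on C1; and the ring oxygen with the carbonyl carbon, the ester link of the pyrone, still intact. The new carbon ring runs through C3, C7, C8, C6, C1 and C9, six atoms in all.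

Counted from the complex of the two partners, the energies are electronic, at B3LYP-D3(BJ)/def2-SVP in the gas phase; how far a bond has come is measured by the share made of its change in Wiberg bond order from end to end of the path. 26.2 kcal/mol is the barrier, -35.0 kcal/mol the reaction energy. At the saddle point C6-C8 measures 2.42 Å (bond order 0.25) and C3-C7 measures 2.12 Å (bond order 0.35). The 234 steps of its class, computed alike, have a median of 33% for how far the two forming bonds have come at the saddle point, and eight of ten lie between 31% and 35%; here it is 31% on the mean: this step lies at the lower edge of that span, within a point of its end. Of these steps the half with a reaction energy of -32.0 kcal/mol or under has its saddle points at a median of 32%, the other half at 34%: in this class the bonds have come less far at the saddle points of the more downhill steps; this step is of the more downhill half. Its class beside two others computed alike, in the order of their median reaction energies; each gives that median and the median of how far the bonds have come at the saddle points: 88 steps of the kind an allylboration of an aldehyde: -35.9 kcal/mol, 38%; this step's own class, 234 steps: -32.0 kcal/mol, 33%; 77 steps of the kind a 1,3-dipolar cycloaddition of nitrous oxide to an alkene: +0.9 kcal/mol, 42%. Eight of ten or more of the steps of this step's class keep within 2 points of its median; allow for as much on a next step of the class; less far the more downhill that next step is. At the more reliable ωB97M-V/def2-TZVP the median reaction energy for the 1,3-dipolar cycloaddition of nitrous oxide to an alkene would be about -5 kcal/mol in place of +0.9 kcal/mol, so over half of the steps counted for it are downhill, not uphill.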